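In `COC(=O)[c:4]1c(=O)o[cH:7][cH:1][cH:3]1.FC(F)(F)[CH:6]=[CH2:8]>>COC(=O)[C@@:4]12C(=O)O[C@@H:7]([CH:1]=[CH:3]1)[CH2:8][C@H:6]2C(F)(F)F` the bonds that have to be made are C4-C6 and C7-C8. As drawn, from left to right, this step is a Diels-Alder reaction of a 2-pyrone with an alkene. The left side holds two molecules. One is `COC(=O)[c:4]1[cH:3][cH:1][cH:7]oc1=O`, a six-membered lactone ring. Its ring holds the chain of carbons C4, C3, C1 and C7, with a double bond between C4 and C3, a single bond between C3 and C1, and a double bond between C1 and C7. At one end of that chain, C4 bears the methyl ester group and is bonded to the lactone carbonyl carbon. At the other end, C7 bears one hydrogen and is bonded to the ring oxygen. The other molecule is `[CH2:8]=[CH:6]C(F)(F)F`, with the double bond C6-C8. C6 bears one hydrogen and the trifluoromethyl group, and C8 is a methylene end. The right side holds one molecule, `COC(=O)[C@@:4]12[CH:3]=[CH:1][C@@H:7]([CH2:8][C@H:6]1C(F)(F)F)OC2=O`. The new bond C4-C6 joins the ester-bearing carbon to the carbon with the trifluoromethyl group, and the new bond C7-C8 joins the oxygen-bearing carbon to the methylene end. C6-C8 drops to a single bond, as do C4-C3 and C1-C7, while C3-C1 rises to a double bond, and no bond between two atoms is lost. C4 and C7 are the bridgeheads of a bicyclic skeleton with three bridges of two atoms each: C3 and C1, C6 and C8, and the lactone carbonyl carbon with the ring oxygen. C4, C6 and C7 are stereocentres as drawn. The level is B3LYP-D3(BJ)/def2-SVP in the gas phase, for geometries and harmonic frequencies too; both reaction energies are taken between the separate, relaxed molecules of the two sides, the reactant side's energy being taken off the product side's; in this class two molecules become one; 298.15 K, every species an ideal gas at 1 atm. The correction of this step is +19.4 kcal/mol: its reaction energy is -28.7 kcal/mol in electronic energy and -9.3 kcal/mol in free energy. Two molecules end as one, so free motion has turned into vibration: the entropy term alone comes to +16.2 kcal/mol; the rest of the correction, +3.2 kcal/mol, is zero-point energy and thermal enthalpy. Class aside, over 22,021 computed steps in which two molecules become one, none larger than 28 non-hydrogen atoms, the corrections centre on a median of +18.1 kcal/mol, with four in five between +16.1 kcal/mol and +19.7 kcal/mol; for a similar step of a class not counted here: add 18.1 kcal/mol to its electronic reaction energy; margin 2.0 kcal/mol. The margin is too narrow for some kinds of joining, though, whose correction is only about 15 kcal/mol. Set apart as this class, 317 counted steps show a median correction of +18.8 kcal/mol, with +18.1 kcal/mol to +19.5 kcal/mol for four in five; the step told here stands inside that range. Knowing the class sharpens the estimate: add 18.8 kcal/mol to the electronic reaction energy of a further step to reach the one in free energy, margin 0.7 kcal/mol, that range's farthest reach from its median; what the margin covers is the correction's spread, not the error of a reaction energy. For this step the count of molecules alone leads to -10.6 kcal/mol, the calculation to -9.3 kcal/mol: a gap of 1.3 kcal/mol, inside the count's margin of 2.0 kcal/mol. With the class's median instead, -28.7 kcal/mol plus 18.8 kcal/mol makes -9.9 kcal/mol, 0.6 kcal/mol away from the computed -9.3 kcal/mol, inside the class's margin of 0.7 kcal/mol; on this step the class's rule is the closer of the two.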